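Here is the drawing to work from: `C[C:2]1=[CH:6][CH:9]=[C:8](c2ccccc2Cl)[CH2:1][S:10](=O)(=O)[CH2:7]1>>C[C:2](/[CH:6]=[CH:9]\[C:8](c1ccccc1Cl)=[CH2:1])=[CH2:7].O=[S:10]=O`. The left side is a seven-membered ring with one sulfur atom in it, and that sulfur bears two oxygens. The sulfur is S10, and its two ring neighbours, C1 and C7, are plain methylene groups with no substituent. The substituents stand one atom along. C8, bonded to C1, carries a chlorophenyl group, with the chlorine on the ring position next to the point of attachment. C2, bonded to C7, carries a methyl group. Between these two substituted carbons lie C6 and C9, each with one hydrogen.

On the right the ring has opened and sulfur dioxide has left. C1-S10 and C7-S10 break. C1-C8 and C2-C7 rise to double bonds, and so does C6-C9. C8-C9 and C2-C6 drop to single bonds. The chain now ends in two methylene groups, with the aryl group and the methyl group on the carbons next to those ends.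

The step drawn here, read from left to right, is a cheletropic loss of sulfur dioxide from a 2,7-dihydrothiepine 1,1-dioxide to a hexa-1,3,5-triene whose middle double bond is cis along the chain.

For anyone planning to make this triene, the questions are plain ones. How high is the barrier to getting the sulfur dioxide out? What is the reaction energy of the whole step? And how far do those numbers differ from one level to the next?

The saddle point and the minima on both sides were optimised at B3LYP-D3(BJ)/def2-SVP, and each other level here is a single point on those structures. What follows is electronic energy at B3LYP-D3(BJ)/def2-SVP in the gas phase wherever nothing else is named, with each barrier counted from the reactant at its lowest located minimum. For the ring opening, the calculation arrives at a barrier of 20.1 kcal/mol in electronic energy above the reactant at its lowest located minimum at B3LYP-D3(BJ)/def2-SVP in the gas phase. The whole step comes out with a reaction energy in electronic energy between the separate, relaxed molecules of the two sides at B3LYP-D3(BJ)/def2-SVP in the gas phase that comes to 19.0 kcal/mol.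

The next level changes the basis set alone. The saddle point now lies at a barrier of 26.6 kcal/mol in electronic energy above the reactant at its lowest located minimum at B3LYP-D3(BJ)/def2-TZVP//B3LYP-D3(BJ)/def2-SVP in the gas phase. For the whole step there is a reaction energy in electronic energy between the separate, relaxed molecules of the two sides at B3LYP-D3(BJ)/def2-TZVP//B3LYP-D3(BJ)/def2-SVP in the gas phase that comes to 22.5 kcal/mol. Set against B3LYP-D3(BJ)/def2-SVP, B3LYP-D3(BJ)/def2-TZVP//B3LYP-D3(BJ)/def2-SVP raises the barrier, counted from the reactant at its lowest located minimum, by 6.5 kcal/mol, both in electronic energy in the gas phase.

The last level changes both the functional and the basis set. Here the ring opening has a barrier of 32.1 kcal/mol in electronic energy above the reactant at its lowest located minimum at ωB97X-D/6-311+G(d,p)//B3LYP-D3(BJ)/def2-SVP in the gas phase. The whole step carries a reaction energy in electronic energy between the separate, relaxed molecules of the two sides at ωB97X-D/6-311+G(d,p)//B3LYP-D3(BJ)/def2-SVP in the gas phase that comes to 21.1 kcal/mol. Set against B3LYP-D3(BJ)/def2-SVP, ωB97X-D/6-311+G(d,p)//B3LYP-D3(BJ)/def2-SVP raises the barrier, counted from the reactant at its lowest located minimum, by 12.0 kcal/mol, both in electronic energy in the gas phase.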